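Which groups sit on the reacting atoms? The step as drawn is `C[C:8]#[N+:9][O-:3].COC(=O)[C:5](CO)=[CH2:1]>>COC(=O)[C@:5]1(CO)[C:8](C)=[N:9][O:3][CH2:1]1`.

As drawn, from left to right, this step is a 1,3-dipolar cycloaddition of a nitrile oxide to an alkene.

What is each molecule? One reactant, `C[C:8]#[N+:9][O-:3]`, has the atoms C8, N9 and O3 in a row, with a methyl group on C8, a triple bond between C8 and N9, a formal positive charge on N9 and a formal negative charge on O3. The other, `[CH2:1]=[C:5](CO)C(=O)OC`, has a double bond between C5 and C1. C5 carries the methyl ester group and a hydroxymethyl group, and C1 is a methylene end.

Which bonds change? Two bonds form: C8-C5 joins the carbon of the nitrile oxide to the substituted alkene carbon, and O3-C1 joins its oxygen to the methylene end. C5-C1 drops to a single bond.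

What does the product look like? In `COC(=O)[C@@:5]1(CO)[CH2:1][O:3][N:9]=[C:8]1C`, a five-membered ring runs through C5, C8, N9, O3 and C1, with a double bond between C8 and N9 and no formal charges. C5 now bears four different groups, the ester group, the hydroxymethyl group, C8 and C1, and is drawn with one configuration.

All barriers rest on electronic energies from B3LYP-D3(BJ)/def2-SVP; each barrier stands above the separated molecules; every structure stays as optimised in the gas phase; a solvent model changes the energy alone.

From the gas phase to a conductor-like polarizable continuum model of toluene this step's barrier goes from 3.8 kcal/mol to 5.8 kcal/mol, a shift of +2.0 kcal/mol with the change of medium.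

Taking the 1,540 counted steps of the class together, eight of ten shifts lie from +0.5 kcal/mol to +1.5 kcal/mol, around a median of +0.9 kcal/mol; this step belongs to those counted and lies above that span.

When a further step of the class is taken up, the barrier in the gas phase plus 0.9 kcal/mol serves as the estimate of the one in the conductor-like model of toluene, the margin being 0.6 kcal/mol, the span's greatest distance from the median; the margin takes up the spread of the shift: how near a continuum model comes to a real solvent is another matter; at 0.6 kcal/mol the margin is over half of the median's 0.9 kcal/mol: the rule says which way the barrier shifts rather than how far.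

On the present step 3.8 kcal/mol plus 0.9 kcal/mol comes out at 4.7 kcal/mol, while the conductor-like model of toluene gives 5.8 kcal/mol, a distance of 1.1 kcal/mol, outside the margin; had nothing been added, 2.0 kcal/mol would lie between the two.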